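Which ring of atoms holds the bonds that change in `C/[N:2]=[CH:3]/[O:1][CH2:9]CO>>C[N:2]([CH:3]=[O:1])[CH2:9]CO`? At the saddle point the reacting atoms N2, C3, O1 and C9 form a ring of four atoms. A carbon-nitrogen bond forms, a carbon-oxygen bond breaks, a carbon-oxygen single bond becomes a double bond and a carbon-nitrogen double bond becomes a single bond: this pattern the step shares with the other members of its class, steps that start from one molecule, all from two public data sets, all recomputed at one level. Of a structure only the changing bonds, and which of them have an atom in common, decide on membership; 9 non-hydrogen atoms is the largest member's size.

What is the starting molecule? It is an open-chain imidate. N2 carries a methyl group and is doubly bonded to C3. C3 bears one hydrogen and is singly bonded to O1. O1 is singly bonded in turn to C9, a methylene carbon at the head of a two-carbon chain that ends in a hydroxyl group.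

Which bonds change between these atoms? N2-C9 forms as a new bond, and O1-C9 breaks. C3-O1 rises to a double bond. N2-C3 drops to a single bond.

What is new in the product? It is a formamide with a carbonyl group at C3. N2 now bears the methyl group, the formyl carbon C3 and the chain through C9, and O1 is bonded to C3 alone.

The two barriers told here count from the minimum at the reactant end of the path; in this class one molecule passes through the saddle point; all at B3LYP-D3(BJ)/def2-SVP, geometries and harmonic frequencies too, as an ideal gas at 298.15 K and 1 atm. Zero-point energy, thermal enthalpy and entropy all change on the way up; the first two changes, and minus the temperature times the third, make the electronic barrier a free energy of activation. This step has an electronic barrier of 53.9 kcal/mol; in free energy it stands at 50.1 kcal/mol: a correction of -3.8 kcal/mol. The entropy term alone comes to -1.0 kcal/mol: a single molecule keeps its translation and nearly all its rotation on the way to the saddle point. 46 steps of the class are counted: their median correction is -1.9 kcal/mol, and four of five run from -3.6 kcal/mol to -0.4 kcal/mol; this step's correction lies under that range. An estimate for a further step of the class: its electronic barrier with 1.9 kcal/mol taken off, give or take 1.7 kcal/mol; at least four counted steps in five bear that out. For this step the median correction gives 52.0 kcal/mol, the computed barrier 50.1 kcal/mol: a gap of 1.9 kcal/mol, outside the margin.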